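A: The forecaster could see the drawn structures, the bonds that change, the level and the medium, and it could see no number from the calculation. The step in front of it is `CCC[C@@:6](C)([CH3:2])[N+:7](=[O:1])[O-:4]>>CCC[C:6](C)=[CH2:2].[N:7](=[O:1])[OH:4]`.

B: Take me through the structures.

A: The step drawn here, read from left to right, is a five-centre loss of nitrous acid from a nitroalkane. C6 bears a propyl chain, a methyl group, the methyl carbon C2 and the nitro nitrogen N7. H2 is one of the hydrogens on C2, and O1 and O4 are the two oxygens on N7.

B: Which bonds must change in the drawing?

A: H2-C2 and C6-N7 break, H2-O4 forms, and C2-C6 rises to a double bond. The products are `C=C(C)CCC` and `O=NO`.

B: How did the forecaster picture the motion?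

A: The forecaster pictured O4 reaching back for H2 on C2 as C6-N7 stretched and broke. It reasoned that the negatively charged O4 would be a good internal base.

B: And what would set the height of the barrier?

A: The forecaster reasoned that a strong carbon-nitrogen bond and a small ring would cost energy. It reasoned that a tertiary C6 would lower the barrier relative to a primary carbon. The forecaster concluded that these effects would fix its estimate of the barrier.

B: What about the shape of the saddle point?

A: The forecaster reasoned that the hydrogen transfer should be roughly midway. It expected H2-C2 to be well stretched already, and it guessed a length for H2-O4 as well. The forecaster argued that the cleavage of C6-N7 should drive the transition state forward. It concluded that the transition state would be late.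

B: Now the calculation. Start with the energy.

A: Unless something else is named, an energy here is an electronic energy at ωB97M-V/def2-TZVP on geometries from B3LYP-D3(BJ)/def2-SVP in the gas phase, and a barrier is counted from the minimum at the reactant end of the path. For this step the calculation gives a barrier of 44.6 kcal/mol in electronic energy above the minimum at the reactant end of the path at ωB97M-V/def2-TZVP//B3LYP-D3(BJ)/def2-SVP in the gas phase. The blind forecast of 42.0 kcal/mol for the barrier in electronic energy above the minimum at the reactant end of the path at ωB97M-V/def2-TZVP//B3LYP-D3(BJ)/def2-SVP in the gas phase came out 2.6 kcal/mol too low.

B: What lies between the two ends of the path?

A: The step carries a 16.4 kcal/mol reaction energy in electronic energy between the minima at the two ends of the path at ωB97M-V/def2-TZVP//B3LYP-D3(BJ)/def2-SVP in the gas phase.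

B: Go to the geometry, beginning with the bond that H2 leaves.

A: The optimised structures have H2-C2 measuring 1.10 Å at the reactant end of the path and H2-C2 measuring 1.37 Å at the transition state. The forecast of 1.35 Å for H2-C2 came out 0.02 Å too short, which counts as a hit.

B: And the bond that H2 is joining?

A: Here the computed path has H2-O4 measuring 0.98 Å at the product end of the path and H2-O4 measuring 1.27 Å at the transition state. The forecast of 1.25 Å for H2-O4 came out 0.02 Å too short, which counts as a hit.

B: What of the carbon-nitrogen bond?

A: The geometries give C6-N7 measuring 1.55 Å at the reactant end of the path and C6-N7 measuring 2.29 Å at the transition state.

B: Then the bond orders and the charges.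

A: The charges are IAO charges and the bond orders are of Wiberg's kind, in the IAO basis, at B3LYP-D3(BJ)/def2-SVP. The saddle point has a bond order of 0.42 for H2-O4 at the transition state and a bond order of 0.42 for H2-C2. The bond order of C6-N7 at the transition state, 0.19, is smaller than that of H2-C2, 0.42. Between the two carbons stands a bond order of 1.41 for C2-C6 at the transition state. On the nitro group we find a bond order of 1.32 for N7-O4 and a bond order of 1.69 for N7-O1.

B: Which atoms should I look at for charge?

A: Take the hydrogen in transit, with H2 with a charge of 0.14 e at the reactant end of the path and H2 with a charge of 0.28 e at the transition state. Then take the nitrogen, with N7 with a charge of 0.54 e at the reactant end of the path and N7 with a charge of 0.26 e at the transition state.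

B: Does the path pause anywhere?

A: Along the path the bonds change in one stage. Along the path H2-C2 and H2-O4 change together. The step has a synchronicity of 0.89 at the transition state.

B: How far has each bond come at the saddle point?

A: H2-C2 has made 58% of its change in bond order at the transition state, and H2-O4 has made 53% of its change in bond order. C6-N7 has made 77% of its change in bond order. On average the three forming and breaking bonds stand at 63% of their change in bond order. The blind forecast that the transition state would be late holds: the transition state is late.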